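Problem. Take the step `[H]/N=[C:6](/C[NH:9][C:1]#N)[NH:2]C>>[H]/N=[C:6]1/C[NH:9]1.C[NH:2][C:1]#N`, in which one open-chain molecule gives a three-membered ring and a separate small molecule. Energies are given in electronic energy at B3LYP-D3/TZVP in the gas phase, unless something else is named, and a barrier is counted from the reactant as the data set optimised it on its own. The RGD1 data set reports no path followed from this saddle point at a DFT level; it assigned the saddle point to this reaction with a trained classifier; the energies, at B3LYP-D3/TZVP, are the set's own, and the bond orders and charges are ours, at B3LYP-D3(BJ)/def2-SVP on the set's geometries. How high is the barrier, and what are the four lengths N9-C6, N2-C1, N2-C6 and N9-C1 at the transition state?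

Solution, notes to self. Read the reactant `[H]/N=[C:6](/C[NH:9][C:1]#N)[NH:2]C` as drawn. C6 is the amidine carbon: it carries the imine nitrogen, the methylamino nitrogen N2 and a methylene group. That methylene group is bonded to N9, and N9 carries the cyano carbon C1. Now the products. In `[H]/N=[C:6]1/C[NH:9]1` the atoms C6, the methylene carbon and N9 make a ring of three, and the imine group stays on C6. In `C[NH:2][C:1]#N` the cyano carbon C1 sits on N2, which keeps its methyl group.

Which bonds must change, then? Comparing the drawings: N9-C6 forms, N2-C1 forms, N2-C6 breaks, N9-C1 breaks. Two nitrogens swap their carbon partners, so this is an exchange between two carbon-nitrogen bonds. The four reacting atoms N9, C6, N2 and C1 make a ring of four atoms at the transition state, and the methylene bridge between C6 and N9 stays in place on both sides.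

What does that four-atom ring look like at the saddle point? The calculation gives N9-C6 at 1.67 Å and N2-C1 at 1.50 Å and N2-C6 at 2.00 Å and N9-C1 at 1.59 Å at the transition state. How do the two bonds at N2 compare? Here N2-C6 at the transition state, 2.00 Å, is longer than N2-C1, 1.50 Å.

How far has each bond changed there? A note on terms: by bond order is meant the Wiberg bond order in the IAO basis, by charge the IAO charge, at B3LYP-D3(BJ)/def2-SVP on the data set's geometries. For the two forming bonds, N9-C6 has made 55% of its change in bond order at the transition state, and N2-C1 has made 68% of its change in bond order. For the two breaking bonds, N2-C6 has made 68% of its change in bond order, and N9-C1 has made 44% of its change in bond order. On the pair that shares N2: N2-C1 and N2-C6 are about equally far along at the transition state. Averaged over the ring, the four forming and breaking bonds have made 59% of their change in bond order on average at the transition state, and the saddle point is central.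

How high is the saddle point? The calculation gives a barrier of 101.8 kcal/mol in electronic energy at B3LYP-D3/TZVP in the gas phase (above the reactant as the data set optimised it on its own).

Where do the products lie? The calculation gives a reaction energy of 50.5 kcal/mol in electronic energy at B3LYP-D3/TZVP in the gas phase (between the molecules of the two sides, each as the data set optimised it on its own).

And the way back, small ring plus cyanamide fragment to the open chain? For that the calculation gives a reverse barrier of 51.3 kcal/mol in electronic energy at B3LYP-D3/TZVP in the gas phase (above the separate products, each as the data set optimised it on its own).

The answer: a barrier of 101.8 kcal/mol in electronic energy at B3LYP-D3/TZVP in the gas phase (above the reactant as the data set optimised it on its own); N9-C6 at 1.67 Å and N2-C1 at 1.50 Å and N2-C6 at 2.00 Å and N9-C1 at 1.59 Å at the transition state.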